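In the imidate `[NH:7]=[C:2]([O:5][CH2:4]/[CH:3]=[CH:6]\Br)C(F)(F)F`, the trifluoromethyl group sits on C2, which also bears N7 and O5. A bromine sits on C6, the alkene carbon at the far end of the allyl chain, and C4 is the methylene carbon bound to O5. The reaction as drawn is `FC(F)(F)[C:2](=[NH:7])[O:5][CH2:4]/[CH:3]=[CH:6]\Br>>FC(F)(F)[C:2]([NH:7][C@@H:6](Br)[CH:3]=[CH2:4])=[O:5]`. As drawn, from left to right, this step is a [3,3]-sigmatropic rearrangement of an allylic imidate to an amide (the Overman type). In the drawn structures, N7-C6 forms and O5-C4 breaks. C2-O5 rises to a double bond, C4-C3 rises to a double bond, N7-C2 drops to a single bond and C3-C6 drops to a single bond. At the transition state the reacting atoms form a ring of six atoms, arranged as a chair.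

The forecaster reasoned that the carbon-oxygen double bond of the amide should be much stronger than the carbon-nitrogen double bond it replaces. Delocalisation of the nitrogen lone pair was expected to stabilise the amide further. The product should therefore lie clearly below the imidate. The trifluoromethyl group on C2 should make N7 less nucleophilic but should also weaken the carbon-oxygen bond of the imidate. The forecaster judged the overall effect on the barrier to be small. The forecaster thought the cis bromine on C6 would raise the barrier somewhat.

How high is the climb? Unless something else is named, barriers are counted from the reactant at its lowest located minimum and given in electronic energy, in the gas phase, at ωB97M-V/def2-TZVP//B3LYP-D3(BJ)/def2-SVP. The calculation gives a 40.7 kcal/mol barrier above the reactant at its lowest located minimum, in electronic energy at ωB97M-V/def2-TZVP//B3LYP-D3(BJ)/def2-SVP in the gas phase. The blind forecast of 28.0 kcal/mol for the barrier in electronic energy above the reactant at its lowest located minimum at ωB97M-V/def2-TZVP//B3LYP-D3(BJ)/def2-SVP in the gas phase was 12.7 kcal/mol too low.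

The same structures can be taken through other levels of theory. On the geometries optimised at B3LYP-D3(BJ)/def2-SVP, the saddle point's and those of the minima on both sides, the barrier in electronic energy above the reactant at its lowest located minimum in the gas phase comes to 35.3 kcal/mol at B3LYP-D3(BJ)/def2-SVP, 42.6 kcal/mol at M06-2X/6-31G(d), 42.7 kcal/mol at M06-2X/def2-TZVP, 38.7 kcal/mol at PBE0-D3(BJ)/def2-TZVP and 40.7 kcal/mol at ωB97M-V/def2-TZVP. Three shifts start from the first of these values. Going from B3LYP-D3(BJ)/def2-SVP to M06-2X/6-31G(d)//B3LYP-D3(BJ)/def2-SVP, in electronic energy in the gas phase, raises the barrier, counted from the reactant at its lowest located minimum, by 7.3 kcal/mol. Likewise, going from B3LYP-D3(BJ)/def2-SVP to M06-2X/def2-TZVP//B3LYP-D3(BJ)/def2-SVP, in electronic energy in the gas phase, raises the barrier, counted from the reactant at its lowest located minimum, by 7.4 kcal/mol. In the same way, going from B3LYP-D3(BJ)/def2-SVP to PBE0-D3(BJ)/def2-TZVP//B3LYP-D3(BJ)/def2-SVP, in electronic energy in the gas phase, raises the barrier, counted from the reactant at its lowest located minimum, by 3.4 kcal/mol.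

What remains is where the step leads. The path ends with a -13.6 kcal/mol reaction energy between the minima at the two ends of the path, in electronic energy at ωB97M-V/def2-TZVP//B3LYP-D3(BJ)/def2-SVP in the gas phase. The same path carries a -16.6 kcal/mol reaction energy between the minima at the two ends of the path, in electronic energy at B3LYP-D3(BJ)/def2-SVP in the gas phase. The step also has a -17.1 kcal/mol reaction energy between the reactant and the product, each at its lowest located minimum, in electronic energy at ωB97M-V/def2-TZVP//B3LYP-D3(BJ)/def2-SVP in the gas phase. The blind forecast of -17.0 kcal/mol for the reaction energy in electronic energy between the reactant and the product, each at its lowest located minimum at ωB97M-V/def2-TZVP//B3LYP-D3(BJ)/def2-SVP in the gas phase was 0.1 kcal/mol too high, which counts as a hit.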